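Both paths start from the same pair of molecules and end in the same kind of ring. One molecule is the nitrone `CC(=O)/[CH:7]=[N+:9](/C)[O-:4]`. Its C7 carries an acetyl group and a hydrogen and is double-bonded to N9; N9 carries a methyl group and the positive charge, and O4 on N9 carries the negative charge. The other molecule is the alkyne `C[C:2]#[C:1]CC#N`. Its two triple-bonded carbons carry different groups: C2 has a methyl group and C1 has a cyanomethyl group.

Read along the nitrone and the job is plain. The atoms C7, N9 and O4 make a chain of three, and each end of that chain, C7 and O4, takes a new bond to one carbon of the alkyne. The product holds a ring of five atoms: C7, N9, O4 and the two alkyne carbons. On either path C7-N9 drops to a single bond, and the triple bond C1-C2 drops to a double bond.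

The fork lies in which alkyne carbon meets which end of the chain. On path 2, C7 meets C1 and O4 meets C2: `CC(=O)/[CH:7]=[N+:9](/C)[O-:4].C[C:2]#[C:1]CC#N>>CC(=O)[C@@H:7]1[N:9](C)[O:4][C:2](C)=[C:1]1CC#N`. The new bonds here are C7-C1 and O4-C2. In the product, `CC(=O)[C@H:7]1[C:1](CC#N)=[C:2](C)[O:4][N:9]1C`, the cyanomethyl group stands on the ring carbon next to C7, and the methyl group stands on the ring carbon that carries O4. On path 1 the alkyne lies the other way round: `CC(=O)/[CH:7]=[N+:9](/C)[O-:4].C[C:2]#[C:1]CC#N>>CC(=O)[C@H:7]1[N:9](C)[O:4][C:1](CC#N)=[C:2]1C`. The new bonds here are C7-C2 and O4-C1. In the product, `CC(=O)[C@@H:7]1[C:2](C)=[C:1](CC#N)[O:4][N:9]1C`, the methyl group stands on the ring carbon next to C7, and the cyanomethyl group stands on the ring carbon that carries O4.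

Some questions are open now, and they need one definition. By bond order is meant the Wiberg bond order in the IAO basis, at B3LYP-D3(BJ)/def2-SVP. How far has each new bond come at each transition state? How high is each barrier? Which of the two paths comes out ahead?

The two saddle points share their outline. On both paths the reacting atoms form a ring of five atoms, and both are s-trans: the oxygen of the carbonyl group on C7 lies on the side of its bond to C7 away from the double bond C7-N9.

Start with path 2. Its optimised saddle point shows 2.18 Å for C7-C1 and 2.07 Å for O4-C2 at the transition state of path 2. C7-C1 has covered 34% of the way to its product bond order, and O4-C2 has covered 32% of the way to its product bond order.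

Now swap the alkyne ends and take path 1. Its saddle point has 2.23 Å for C7-C2 and 2.02 Å for O4-C1 at the transition state of path 1. C7-C2 has covered 33% of the way to its product bond order, and O4-C1 has covered 34% of the way to its product bond order.

With both structures in hand, the heights come next. Here the level is ωB97M-V/def2-TZVP//B3LYP-D3(BJ)/def2-SVP in the gas phase, energies are told in electronic energy and a barrier is measured from the separated molecules, save where something else is named. Both paths begin from the same pair of molecules, and the calculation sets their barriers side by side: going from path 1 to path 2 lowers the barrier in electronic energy above the separated molecules at ωB97M-V/def2-TZVP//B3LYP-D3(BJ)/def2-SVP in the gas phase by 1.5 kcal/mol, from 10.7 kcal/mol to 9.2 kcal/mol. Path 2 is favoured over path 1, of the paths computed.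

Where do the two saddle points stand on the way from the starting molecules to the ring? The transition state is early in both paths. Within path 1, which of the two new bonds has come further? At the transition state of path 1, O4-C1 and C7-C2 are about equally far along.

The two products hold the same atoms and the same ring, and they differ in which ring carbon carries which group. How do they compare in energy? The reaction energy in electronic energy between the separate, relaxed molecules of the two sides at ωB97M-V/def2-TZVP//B3LYP-D3(BJ)/def2-SVP in the gas phase on path 2, -53.6 kcal/mol, is lower than that on path 1, -50.9 kcal/mol.

The method behind the geometries has barriers of its own, and the barrier in electronic energy above the separated molecules at B3LYP-D3(BJ)/def2-SVP in the gas phase on path 1, 6.5 kcal/mol, is higher than that on path 2, 5.2 kcal/mol.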